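`C[N-:7][N+:1]#[C:5]c1ccc(F)cc1.C[C:9]#[C:3]CO`

The bonds to be made are C5-C3 and N7-C9, in the reaction `C[N-:7][N+:1]#[C:5]c1ccc(F)cc1.C[C:9]#[C:3]CO>>C[n:7]1[n:1][c:5](-c2ccc(F)cc2)[c:3](CO)[c:9]1C`. C5 carries the fluorophenyl group and is triply bonded to N1. N1 holds the positive formal charge and is joined to N7, which bears a methyl group and the negative formal charge. C9 and C3 are the two carbons of the triple bond of the second molecule: C9 bears a methyl group, C3 a hydroxymethyl group. No bond is drawn as breaking: each of N1-N7, C5-N1 and C3-C9 stays in the product as a bond of the new five-membered ring. As drawn, from left to right, this step is a 1,3-dipolar cycloaddition of a nitrile imine to an alkyne.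

How high is the barrier on this path, what is the reaction energy, and how far do these numbers differ from level to level? The saddle point and the minima on both sides were optimised at B3LYP-D3(BJ)/def2-SVP in the gas phase, and every other level here is a single point on those geometries. At that saddle point the reacting atoms N7, N1, C5, C3 and C9 form a ring of five atoms. Unless the sentence names something else, read every energy as electronic energy at B3LYP-D3(BJ)/def2-SVP in the gas phase and every barrier as measured from the separated molecules. The calculation finds a barrier of 4.1 kcal/mol at B3LYP-D3(BJ)/def2-SVP in the gas phase, in electronic energy, above the separated molecules and a -113.0 kcal/mol reaction energy at B3LYP-D3(BJ)/def2-SVP in the gas phase, in electronic energy, between the separate, relaxed molecules of the two sides.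

First in line is B3LYP/6-31G(d), from the same family of functionals as the level of the geometries. This single point yields a barrier of 10.8 kcal/mol at B3LYP/6-31G(d)//B3LYP-D3(BJ)/def2-SVP in the gas phase, in electronic energy, above the separated molecules, next to a -102.6 kcal/mol reaction energy at B3LYP/6-31G(d)//B3LYP-D3(BJ)/def2-SVP in the gas phase, in electronic energy, between the separate, relaxed molecules of the two sides. From B3LYP-D3(BJ)/def2-SVP to B3LYP/6-31G(d)//B3LYP-D3(BJ)/def2-SVP the barrier, counted from the separated molecules, rises by 6.7 kcal/mol; both barriers are in electronic energy in the gas phase.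

What does PBE0-D3(BJ)/def2-TZVP give for the same saddle point? The answer is a barrier of 6.1 kcal/mol at PBE0-D3(BJ)/def2-TZVP//B3LYP-D3(BJ)/def2-SVP in the gas phase, in electronic energy, above the separated molecules, alongside a -114.8 kcal/mol reaction energy at PBE0-D3(BJ)/def2-TZVP//B3LYP-D3(BJ)/def2-SVP in the gas phase, in electronic energy, between the separate, relaxed molecules of the two sides. From B3LYP-D3(BJ)/def2-SVP to PBE0-D3(BJ)/def2-TZVP//B3LYP-D3(BJ)/def2-SVP the barrier, counted from the separated molecules, rises by 2.0 kcal/mol; both barriers are in electronic energy in the gas phase.

Two levels then differ in their basis set alone, and the first of the pair comes to a barrier of 7.5 kcal/mol at ωB97X-D/6-311+G(d,p)//B3LYP-D3(BJ)/def2-SVP in the gas phase, in electronic energy, above the separated molecules, with a -114.5 kcal/mol reaction energy at ωB97X-D/6-311+G(d,p)//B3LYP-D3(BJ)/def2-SVP in the gas phase, in electronic energy, between the separate, relaxed molecules of the two sides. From B3LYP-D3(BJ)/def2-SVP to ωB97X-D/6-311+G(d,p)//B3LYP-D3(BJ)/def2-SVP the barrier, counted from the separated molecules, rises by 3.4 kcal/mol; both barriers are in electronic energy in the gas phase. The second of the pair stands at a barrier of 9.4 kcal/mol at ωB97X-D/def2-TZVP//B3LYP-D3(BJ)/def2-SVP in the gas phase, in electronic energy, above the separated molecules, beside a -112.5 kcal/mol reaction energy at ωB97X-D/def2-TZVP//B3LYP-D3(BJ)/def2-SVP in the gas phase, in electronic energy, between the separate, relaxed molecules of the two sides. From B3LYP-D3(BJ)/def2-SVP to ωB97X-D/def2-TZVP//B3LYP-D3(BJ)/def2-SVP the barrier, counted from the separated molecules, rises by 5.3 kcal/mol; both barriers are in electronic energy in the gas phase.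

One level remains, ωB97M-V/def2-TZVP. Its single point arrives at a barrier of 7.5 kcal/mol at ωB97M-V/def2-TZVP//B3LYP-D3(BJ)/def2-SVP in the gas phase, in electronic energy, above the separated molecules and a -114.1 kcal/mol reaction energy at ωB97M-V/def2-TZVP//B3LYP-D3(BJ)/def2-SVP in the gas phase, in electronic energy, between the separate, relaxed molecules of the two sides. From B3LYP-D3(BJ)/def2-SVP to ωB97M-V/def2-TZVP//B3LYP-D3(BJ)/def2-SVP the barrier, counted from the separated molecules, rises by 3.4 kcal/mol; both barriers are in electronic energy in the gas phase.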